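Which groups sit on the reacting atoms? In `CCC(=O)[N-:3][N+:2](C)=[CH2:7]` the anionic N3 carries a propanoyl group, its neighbour N2 carries a methyl group and the positive charge, and C7 is a bare methylene end. In `NC(=O)[CH:4]=[CH2:8]` the carbamoyl group stands on C4, while C8 is a methylene end.

What do these two make? The step as drawn is `CCC(=O)[N-:3][N+:2](C)=[CH2:7].NC(=O)[CH:4]=[CH2:8]>>CCC(=O)[N:3]1[N:2](C)[CH2:7][CH2:8][C@H:4]1C(N)=O`. The new bonds C7-C8 and N3-C4 form. The product `CCC(=O)N1[C@H](C(N)=O)CCN1C` holds a five-membered ring.

The step drawn here, read from left to right, is a 1,3-dipolar cycloaddition of an azomethine imine to an alkene.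

What resistance and what gain should one expect? The forecaster judged that the negative charge on N3 would spread into the propanoyl group and that this would temper the dipole. It reasoned that the amide group on the alkene should speed the addition, though less strongly than an ester or a cyano group would. The forecaster reasoned that the step would turn two pi bonds into two sigma bonds and that the charge separation of the dipole would vanish. It expected the lost delocalization of the dipole to offset part of that gain.

How high is the saddle point? Unless something else is named, barriers are counted from the separated molecules and given in electronic energy, in the gas phase, at ωB97M-V/def2-TZVP//B3LYP-D3(BJ)/def2-SVP. The calculation arrives at a barrier of 7.8 kcal/mol above the separated molecules, in electronic energy at ωB97M-V/def2-TZVP//B3LYP-D3(BJ)/def2-SVP in the gas phase. The blind forecast of 12.0 kcal/mol for the barrier in electronic energy above the separated molecules at ωB97M-V/def2-TZVP//B3LYP-D3(BJ)/def2-SVP in the gas phase came out 4.2 kcal/mol too high.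

What becomes of that figure as further terms enter? The first correction brings a barrier of 10.1 kcal/mol above the separated molecules, in electronic energy with zero-point energy at ωB97M-V/def2-TZVP//B3LYP-D3(BJ)/def2-SVP in the gas phase. The enthalpy of activation is the heat taken up at constant pressure in going from the starting molecules to the saddle point. The climb then stands at a barrier of 9.1 kcal/mol above the separated molecules, in enthalpy at ωB97M-V/def2-TZVP//B3LYP-D3(BJ)/def2-SVP in the gas phase. Next comes a barrier of 24.4 kcal/mol above the separated molecules, in free energy (harmonic, 1 atm) at ωB97M-V/def2-TZVP//B3LYP-D3(BJ)/def2-SVP in the gas phase. A separate treatment of the low modes yields a barrier of 24.4 kcal/mol above the separated molecules, in free energy (low modes after Grimme, 1 atm) at ωB97M-V/def2-TZVP//B3LYP-D3(BJ)/def2-SVP in the gas phase. A change of standard state brings a barrier of 22.5 kcal/mol above the separated molecules, in free energy (harmonic, 1 M) at ωB97M-V/def2-TZVP//B3LYP-D3(BJ)/def2-SVP in the gas phase, and the low-mode variant stands at a barrier of 22.5 kcal/mol above the separated molecules, in free energy (low modes after Grimme, 1 M) at ωB97M-V/def2-TZVP//B3LYP-D3(BJ)/def2-SVP in the gas phase.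

Does the count have to begin at the separated molecules? The two partners also form a complex, and that minimum is a starting point of its own. Counted from there, the calculation shows a barrier of 6.2 kcal/mol above the complex of the two partners, in electronic energy at ωB97M-V/def2-TZVP//B3LYP-D3(BJ)/def2-SVP in the gas phase. The free-energy count from the same place comes to a barrier of 8.2 kcal/mol above the complex of the two partners, in free energy (harmonic, 1 M) at ωB97M-V/def2-TZVP//B3LYP-D3(BJ)/def2-SVP in the gas phase.

Where does the step lead? The path ends with a -57.5 kcal/mol reaction energy between the minima at the two ends of the path, in electronic energy at ωB97M-V/def2-TZVP//B3LYP-D3(BJ)/def2-SVP in the gas phase. The geometry level shows a -53.0 kcal/mol reaction energy between the minima at the two ends of the path, in electronic energy at B3LYP-D3(BJ)/def2-SVP in the gas phase. The separated molecules give a -55.8 kcal/mol reaction energy between the separate, relaxed molecules of the two sides, in electronic energy at ωB97M-V/def2-TZVP//B3LYP-D3(BJ)/def2-SVP in the gas phase. The blind forecast of -39.0 kcal/mol for the reaction energy in electronic energy between the separate, relaxed molecules of the two sides at ωB97M-V/def2-TZVP//B3LYP-D3(BJ)/def2-SVP in the gas phase came out 16.8 kcal/mol too high.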